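Take the step as drawn, `CCC(=O)[C:1]1=[C:5](OC)[CH2:9][O:3][C:4](=O)[CH2:7]1>>CCC(=O)[C:1]([C:5](OC)=[CH2:9])=[CH2:7].O=[C:4]=[O:3]`, and read off the groups on and next to the reacting atoms. The step drawn here, read from left to right, is a retro-hetero-Diels-Alder loss of carbon dioxide from a 3,6-dihydro-2-pyranone to a diene. What sits at those atoms? C1 carries a propanoyl group, and C5, joined to C1 by the ring double bond, carries a methoxy group. C4 is the carbonyl carbon of the ester group, bonded to the ring oxygen O3 and to the methylene carbon C7. C9 is the methylene carbon between C5 and O3. How big is the ring? Count C1, C5, C9, O3, C4 and C7, and you have six atoms. Which bonds break? Two of them: C7-C4 and C9-O3. What is new in the products? O3-C4 rises to a double bond, and C4 now bears two doubly bonded oxygens as carbon dioxide. In the open-chain product, C7-C1 and C5-C9 each rise to a double bond, while C1-C5 drops to a single bond. C7 and C9 are now the methylene ends of the diene. In this class one molecule passes through the saddle point; its barriers here are measured from the reactant at its lowest located minimum, at B3LYP-D3(BJ)/def2-SVP, gas phase, on that level's own geometries and harmonic frequencies. At absolute zero the vibrations still hold energy, the zero-point energy; its change up to the saddle point corrects the electronic barrier. The electronic barrier of this step, 45.7 kcal/mol, becomes 43.1 kcal/mol with zero-point energy: the correction amounts to -2.6 kcal/mol. In the 491 steps counted for this class the median correction is -2.5 kcal/mol, four in five from -2.8 kcal/mol to -2.1 kcal/mol; this step's correction lies inside that range. On a further step of the class take 2.5 kcal/mol off the electronic barrier and keep a margin of 0.4 kcal/mol: that held in at least four of five counted steps. Applied here the rule yields 43.2 kcal/mol, the calculation 43.1 kcal/mol; that leaves 0.1 kcal/mol, which is inside the margin.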